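`FC(F)(F)[C:1]#[N+:8][O-:5].C[C@H](Br)[CH:6]=[O:7]`

How far along its path does the saddle point of this step lie, how does that go with the reaction energy, and does the step stand with its class?

As drawn, the trifluoromethyl group sits directly on C1, the carbon of the nitrile oxide, and C1 carries no other substituent besides its link to N8, which in turn holds O5. In the other molecule, an aldehyde, C6 bears one hydrogen, is double-bonded to O7 and is joined to a neighbouring carbon that carries bromine, a methyl group and a hydrogen. That neighbouring carbon is a stereocentre with a defined configuration, and none of its bonds is among those that the drawing changes. O5 and O7 are both terminal oxygens with no substituent of their own. The reaction as drawn is `FC(F)(F)[C:1]#[N+:8][O-:5].C[C@H](Br)[CH:6]=[O:7]>>C[C@H](Br)[C@@H:6]1[O:5][N:8]=[C:1](C(F)(F)F)[O:7]1`. The step drawn here, read from left to right, is a 1,3-dipolar cycloaddition of a nitrile oxide to a carbonyl group.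

The answer starts from the connections. Two bonds form: C1-O7 joins the nitrile oxide carbon to the carbonyl oxygen, and O5-C6 joins the oxygen of the nitrile oxide to the carbonyl carbon. No bond is drawn as breaking. C1-N8, drawn triple in the reactant, drops to a double bond in the product, and O7-C6 drops to a single bond. O5-N8 is drawn single on both sides. The reactant carries a formal positive charge on N8 and a formal negative charge on O5, and the product is drawn with no formal charges.

At the saddle point, the reacting atoms C1, O7, C6, O5 and N8 form a ring of five atoms. The product is a neutral five-membered ring that runs O5, N8, C1, O7, C6 and back to O5. In that drawn ring, C1 keeps the trifluoromethyl group and is double-bonded to N8. C6 now holds both ring oxygens, its hydrogen and the side chain with the bromine, and it is drawn as a second stereocentre.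

Counted from the complex of the two partners, the energies are electronic, at B3LYP-D3(BJ)/def2-SVP in the gas phase; how far a bond has come is measured by the share made of its change in Wiberg bond order from end to end of the path. The step has a barrier of 18.4 kcal/mol and a reaction energy of -28.0 kcal/mol. The saddle point in numbers: C1-O7 1.92 Å (bond order 0.34) and O5-C6 2.27 Å (bond order 0.24). At the saddle point the two forming bonds have come 29% of their way on the mean; its class, 72 steps computed alike, has a median of 30%, with eight of ten from 27% to 31%: this step lies inside that span. Cut in two at their median reaction energy, -27.9 kcal/mol, these steps stand so: the more downhill half has its saddle points at a median of 29%, the other half at 30%: within a point of each other: in this class the two halves do not part; this step is of the more downhill half. Its class beside two others computed alike, in the order of their median reaction energies; each gives that median and the median of how far the bonds have come at the saddle points: a 1,5-electrocyclisation of a C-vinyl azomethine ylide, 104 steps: -41.0 kcal/mol, 31%; this step's class, 72 steps: -27.9 kcal/mol, 30%; a 1,5-shift of an acyl group from oxygen to nitrogen, 35 steps: -6.4 kcal/mol, 37%. In this step's class the bonds have come within 3 points of the class's median in eight of ten or more of the steps: so much to allow for on a next step of the class. With the geometries unchanged, a better level, ωB97M-V/def2-TZVP, gives this step a reaction energy of -39.2 kcal/mol. At ωB97M-V/def2-TZVP the median reaction energy for this step's class would be about -38 kcal/mol in place of -27.9 kcal/mol.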